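Let us put the structures on the board and take our time with them: `o1cccc1CC[C@@]1([C:2]([O-:9])=O)[C@@H](CC[C@]2(C)[C@@H]1CCC=C2C)C.c1c(ccc(c1)[CH2:4][Br:7])F>>C[C@@H]1CC[C@]2(C(C)=CCC[C@@H]2[C@]1(CCc1occc1)[C:2](=O)[O:9][CH2:4]c1ccc(F)cc1)C.[Br-:7]`. At first sight the forecaster pictured O9 attacking C4 from the side opposite Br7. In kind, the step is a halide displacement at carbon by a carboxylate. We can read the rest off the drawing. C2 carries O9 and a second oxygen, and C4 is a methylene carbon joining the fluorinated benzene ring to Br7. The formal negative charge sits on O9 in the reactants and on bromide in the products.

Now let us follow the forecaster's thinking. The forecaster reasoned that a bare anion should be a strong nucleophile. It thought that the ring's pi system should overlap with the p-like orbital developing at C4 and lower the energy of the transition state. Bromide was expected to be a good leaving group. The forecaster judged that the delocalised charge of the carboxylate should make it less reactive than an alkoxide and keep the barrier from vanishing. The forecaster assumed that free energy corrections should change the electronic barrier little. For the geometry, the forecaster expected a clearly exothermic step because of the stable ester and the stable bromide anion. It reasoned that the transition state should be fairly early, with C4 loosely held between O9 and Br7. It guessed a length for each of the two bonds, O9-C4 and C4-Br7.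

Now we turn to the calculation. The energies and structures were taken from OrbMol v2 (a neural network potential). Gas-phase free energy (1 atm, 298 K, low modes treated after Grimme) is meant, counted from the complex of both partners, where nothing else is named.

What is the barrier, then? We arrive at a barrier that comes to 12.1 kcal/mol. The blind forecast of 12.0 kcal/mol for the barrier was 0.1 kcal/mol too low. The path started from one starting conformer.

Next we ask about the charge and the bonds. Wiberg bond orders and charges stem from GFN2-xTB. What does the charge do at the saddle point? The substrate has given up charge at the saddle point, and the fluorobenzyl bromide has taken up charge at the transition state. Around the carboxylate carbon we note a bond order of 1.40 for C2-O9 in the transition structure.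

How far apart are the atoms of the two changing bonds? We take the breaking bond, with C4-Br7 of length 1.99 Å at the start of the path. The saddle point has C4-Br7 measuring 2.44 Å in the transition state. The forecast of 2.33 Å for C4-Br7 was 0.11 Å too short. The same picture carries a bond order of 0.49 for C4-Br7, and for the forming bond a bond order of 0.29 for O9-C4.

Let us look at the product side of the board, with O9-C4 at 1.44 Å at the end of the path. Back at the saddle point we read O9-C4 measuring 2.07 Å at the saddle point. The forecast of 2.07 Å for O9-C4 was right to the printed digit. The potential approximates ωB97M-V in def2-TZVPD.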